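Let us start with what the forecaster could see, and what it could not. It saw the two drawn molecules, the list of bonds that change, and the question; it saw no number. To fix the names on the board: partner A is `N#C[C:9]1=[CH:1][CH:4]=[CH:8]C1`, which bears C1, C4, C8 and C9, and partner B is `[O:2]=[CH:6]C(F)(F)F`, which bears O2 and C6. Partner A is a five-membered ring that carries a cyano group on C9, and its two double bonds run from C9 through C1 and C4 to C8. Partner B is an aldehyde with a trifluoromethyl group on C6. Reading the product against the reactants, C9-C6 forms and C8-O2 forms, which gives a bicyclic ether. C9-C1 drops to a single bond, C4-C8 drops to a single bond, C1-C4 rises to a double bond, and C6-O2 drops to a single bond.

Now the reasoning from structure alone. The forecaster reasoned that the cyano group weakens the ring as a donor, while it thought that the trifluoromethyl group makes the carbonyl a good acceptor. It reasoned that the two partners are not activated in the complementary sense, so the barrier should lie above that of a matched cycloaddition. For the geometry, the forecaster argued that oxygen meets the unsubstituted terminus, where it mistakenly took the donor density to be largest (the cyano group in fact makes that the electrophilic end), so the bond to oxygen should be the tighter contact. On the same premise, the carbon-carbon contact was expected to stay longer, since the forecaster judged that it joins two poor carbons at a quaternary centre. The forecaster pictured bond development at one end but not the other, and it concluded that the saddle point should sit midway between the two sides.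

We turn to the computed saddle point, exo, where the reacting atoms form a ring of six atoms, and we begin with the carbon-carbon contact. The optimised structure has a C9-C6 distance of 2.06 Å at the transition state. On that length, the forecast of 2.28 Å for C9-C6 came out 0.22 Å too long. At the oxygen end we find a C8-O2 distance of 1.99 Å. The forecast of 2.02 Å for C8-O2 came out 0.03 Å too long, which counts as a hit.

Next we ask how high the climb is, and for that we need a convention: barriers are counted from the separated molecules; unless something else is named they are given in electronic energy, in the gas phase, at ωB97M-V/def2-TZVP//B3LYP-D3(BJ)/def2-SVP. The calculation gives a barrier in electronic energy above the separated molecules at ωB97M-V/def2-TZVP//B3LYP-D3(BJ)/def2-SVP in the gas phase that comes to 18.0 kcal/mol. For this height, the blind forecast of 25.0 kcal/mol for the barrier in electronic energy above the separated molecules at ωB97M-V/def2-TZVP//B3LYP-D3(BJ)/def2-SVP in the gas phase came out 7.0 kcal/mol too high.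

What remains is where along the way the saddle point stands. A word on definitions: the bond orders are of Wiberg's kind, in the IAO basis and the charges are IAO charges, at B3LYP-D3(BJ)/def2-SVP. In those terms, C9-C6 has made 51% of its change in bond order at the transition state, and C8-O2 has made 41% of its change in bond order. The guess of bond development at one end but not the other did not hold: both bonds are under way, with C9-C6 ahead by this measure. On average the two forming bonds stand at 46% of their change in bond order. As to the position, the blind forecast that the transition state would be central holds: the transition state is central.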